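`C[C-:1]=[NH2+:6].C=CC(N)N=[CH2:9]`

The step has to make two bonds, C1-H9 and C1-C9, and break one, C9-H9. In `C[C-:1]=[NH2+:6]`, C1 carries a methyl group, a formal negative charge and a double bond to N6, and N6 carries the formal positive charge. In `C=CC(N)N=[CH2:9]`, C9 is the methylene end of a carbon-nitrogen double bond, and H9 is one of its two hydrogens. The nitrogen of that double bond stands on a carbon that bears an amino group and a vinyl group. In the product `C=CC(N)/N=[CH:9]/[CH:1](C)[NH2:6]`, C1 holds the methyl group, the former H9, C9 and N6, the formal charges are gone, and C1-N6 drops to a single bond. C9 keeps its double bond to nitrogen and its other hydrogen. These changes belong to the same step. At the saddle point, three of the four named atoms, C1, C9 and H9, form a ring, and C1-N6 lies outside it.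

The saddle point and the minima on both sides were optimised at B3LYP-D3(BJ)/def2-SVP, and every other level named below is a single point on those geometries. How high is the barrier of this step? How far does that number differ from level to level, and which way does each shift go? For what comes next, the level is B3LYP-D3(BJ)/def2-SVP in the gas phase and the energies are given in electronic energy, unless something else is named; a barrier is counted from the separated molecules. The optimised structures give an 18.3 kcal/mol barrier in electronic energy above the separated molecules at B3LYP-D3(BJ)/def2-SVP in the gas phase. With the same basis set, the next single point gives a 22.5 kcal/mol barrier in electronic energy above the separated molecules at B3LYP/def2-SVP//B3LYP-D3(BJ)/def2-SVP in the gas phase. In electronic energy in the gas phase, the change from B3LYP-D3(BJ)/def2-SVP to B3LYP/def2-SVP//B3LYP-D3(BJ)/def2-SVP raises the barrier, counted from the separated molecules, by 4.2 kcal/mol. The remaining two levels share a second basis set. The first of them yields a 26.4 kcal/mol barrier in electronic energy above the separated molecules at M06-2X/def2-TZVP//B3LYP-D3(BJ)/def2-SVP in the gas phase. In electronic energy in the gas phase, the change from B3LYP-D3(BJ)/def2-SVP to M06-2X/def2-TZVP//B3LYP-D3(BJ)/def2-SVP raises the barrier, counted from the separated molecules, by 8.0 kcal/mol. The final single point on the same structures yields a 27.4 kcal/mol barrier in electronic energy above the separated molecules at ωB97M-V/def2-TZVP//B3LYP-D3(BJ)/def2-SVP in the gas phase. In electronic energy in the gas phase, the change from B3LYP-D3(BJ)/def2-SVP to ωB97M-V/def2-TZVP//B3LYP-D3(BJ)/def2-SVP raises the barrier, counted from the separated molecules, by 9.1 kcal/mol.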